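Groups at the reacting atoms, as drawn in `CC(=O)N(C)[C@]1(C)C[C@@H:6]2[N:7]=[N:3][C@@:8]1(C)[N:4]=[N:1]2>>CC(=O)N(C)[C@]1(C)C[CH:6]=[N:7][N:3]=[C:8]1C.[N:1]#[N:4]`: C8 carries a methyl group, and C6 carries a hydrogen and a bond to a methylene carbon. The ring carbon bonded to C8 bears a second methyl group and an amide nitrogen, and that nitrogen holds a third methyl group and an acetyl group. The step drawn here, read from left to right, is a retro-Diels-Alder loss of dinitrogen from the bicyclic adduct of an azine and an alkene. The left side is one molecule, a bicycle with C6 and C8 as its bridgeheads. Three bridges of two atoms each join those bridgeheads: N7 and N3, double-bonded to each other; N4 and N1, also double-bonded to each other; and the methylene carbon with its substituted neighbour. C8 holds N3 and N4, and C6 holds N7 and N1. The right side is two molecules. One is dinitrogen, built from N1 and N4. The other is a monocycle with six ring atoms, four carbons and two adjacent nitrogens. Two bonds break: C8-N4 and N1-C6. No bond on the right joins atoms that were unbonded on the left; what is new is the order of bonds already present. C8-N3 rises to a double bond, and so does C6-N7. N7-N3 drops to a single bond. N4-N1 rises to a triple bond. On the right, C8 carries its methyl group on a carbon-nitrogen double bond, and C6 carries its hydrogen on the other. By reaction energy is meant the difference between the separate, relaxed molecules of the two sides; the two levels differ in how the energy is computed, not in the structures: the geometries are those of B3LYP-D3(BJ)/def2-SVP; the comparison is of electronic energies in the gas phase. For this step the calculation gives a reaction energy of -42.0 kcal/mol at M06-2X/def2-TZVP and of -40.2 kcal/mol at ωB97M-V/def2-TZVP: a shift of +1.8 kcal/mol. Among the 538 steps counted for this class, the shift has a median of +2.1 kcal/mol, eight of ten from +1.8 kcal/mol to +2.5 kcal/mol; this step, one of those counted, lies at the lower end of that span. As to a further step of the class, add 2.1 kcal/mol to the value at M06-2X/def2-TZVP, and the result estimates that step's reaction energy at ωB97M-V/def2-TZVP, with a margin of 0.4 kcal/mol, that span's farthest reach from its median; such a margin covers the move from one level to the other and says nothing of the error left at the second. On this step: -42.0 kcal/mol plus 2.1 kcal/mol gives -39.9 kcal/mol, against -40.2 kcal/mol at ωB97M-V/def2-TZVP; the difference, 0.3 kcal/mol, is inside the margin.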